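`FC(F)(F)c1cccc(C[S:3][O:4][CH2:5][C:7]#[CH:6])c1`

Take the ring of five atoms in which the bonds change, S3, O4, C5, C7 and C6, here in the reaction `FC(F)(F)c1cccc(C[S:3][O:4][CH2:5][C:7]#[CH:6])c1>>FC(F)(F)c1cccc(C[S@@:3]([CH:6]=[C:7]=[CH2:5])=[O:4])c1`. Can you trace it? S3 holds O4, O4 holds C5, C5 holds C7, and C7 holds C6 through a triple bond. The link that closes the ring, from C6 back to S3, is the new bond: C6-S3 forms. In the same step C5-O4 breaks. C7-C5 rises to a double bond, O4-S3 rises to a double bond, and C6-C7, drawn triple in the reactant, is drawn double in the product.

Now the one change. Outside that ring, S3 carries a methylene carbon, and this carbon carries the group we vary. In the first member the group is 3-(trifluoromethyl)phenyl; in the second it is isopropyl, as you see in `CC(C)C[S:3][O:4][CH2:5][C:7]#[CH:6]`. The methylene carbon stands next to a reacting atom, and the group stands one atom further off. What does this swap do to the barrier? What do you find at S3 at the transition state, and what at the bonds that form and break?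

Before any energy, the convention: unless something else is named, an energy here is an electronic energy at ωB97M-V/def2-TZVP on geometries from B3LYP-D3(BJ)/def2-SVP in the gas phase, and a barrier is counted from the reactant at its lowest located minimum. Here is the answer on the barrier: from the 3-(trifluoromethyl)phenyl member to the isopropyl member the barrier in electronic energy above the reactant at its lowest located minimum at ωB97M-V/def2-TZVP//B3LYP-D3(BJ)/def2-SVP in the gas phase goes down by 1.7 kcal/mol, from 24.2 kcal/mol to 22.5 kcal/mol. And what about the energies from the geometry level itself? The barrier in electronic energy above the reactant at its lowest located minimum at B3LYP-D3(BJ)/def2-SVP in the gas phase for the 3-(trifluoromethyl)phenyl member, 22.0 kcal/mol, and that for the isopropyl member, 21.7 kcal/mol, are about the same.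

Now look at each transition state, and note that by bond order is meant the Wiberg bond order in the IAO basis, by charge the IAO charge, at B3LYP-D3(BJ)/def2-SVP. Where does each one stand on the path? The transition state is central in both members. Start with C6-S3, the new bond at S3, and set it beside C5-O4, the bond that breaks. How far has each come? C5-O4 and C6-S3 are about equally far along at the transition state of the 3-(trifluoromethyl)phenyl member, and at the transition state of the isopropyl member, C6-S3 and C5-O4 are about equally far along. What of the other measures at the saddle point? The two members are about the same in the mean share of their change in bond order that the two forming and breaking bonds have made, the charge on C6, the charge on C5, the charge on O4 and the synchronicity, all at the transition state. And where does the step end? The reaction energy in electronic energy between the separate, relaxed molecules of the two sides at ωB97M-V/def2-TZVP//B3LYP-D3(BJ)/def2-SVP in the gas phase for the 3-(trifluoromethyl)phenyl member, -4.9 kcal/mol, and that for the isopropyl member, -4.8 kcal/mol, are about the same.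

That leaves S3, the reacting atom bonded to the methylene carbon. What charge does it carry in each member? The charge on S3 at the transition state of the isopropyl member, 0.68 e, is more positive than that at the transition state of the 3-(trifluoromethyl)phenyl member, 0.64 e. Does the charge on S3 go along with the barrier here?

In this pair the lower barrier in electronic energy above the reactant at its lowest located minimum at ωB97M-V/def2-TZVP//B3LYP-D3(BJ)/def2-SVP in the gas phase goes with the more positive charge on S3 at the transition state.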